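`[CH:8]#[N+:6][CH2-:4].N#C[C:5]1=[CH:7]CCC1`

Let me begin with the bonds. C8-C5 forms. C4-C7 forms. Both belong to the same step, and both join `[CH:8]#[N+:6][CH2-:4]` to `N#C[C:5]1=[CH:7]CCC1`. In the drawn structures C5-C7 drops to a single bond, and C8-N6 drops from a triple to a double bond. C5 bears the cyano group, and C7 is its neighbour in the carbocycle. C8 and C4 are the two carbon ends on either side of N6. A second ring closes, fused to the carbocycle along C5-C7, and I arrive at `N#C[C@@]12C=NC[C@@H]1CCC2`.

Now the question I care about. How high is the barrier? And what does that word mean for one and the same saddle point? In which kind of energy do I quote it? From where do I count?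

I fix a convention: unless something else is named, an energy here is an electronic energy at ωB97M-V/def2-TZVP on geometries from B3LYP-D3(BJ)/def2-SVP in the gas phase, and a barrier is counted from the separated molecules. For this saddle point the calculation gives a barrier of 5.3 kcal/mol in electronic energy above the separated molecules at ωB97M-V/def2-TZVP//B3LYP-D3(BJ)/def2-SVP in the gas phase. That is my reference value.

I change the kind of energy, one rung at a time. Zero-point energy is the vibrational energy that a molecule keeps even in its lowest state. With it included I get a barrier of 6.9 kcal/mol in electronic energy with zero-point energy above the separated molecules at ωB97M-V/def2-TZVP//B3LYP-D3(BJ)/def2-SVP in the gas phase. Next rung, enthalpy: the same saddle point stands at a barrier of 6.1 kcal/mol in enthalpy above the separated molecules at ωB97M-V/def2-TZVP//B3LYP-D3(BJ)/def2-SVP in the gas phase. Next rung, free energy. The computed value is a barrier of 19.0 kcal/mol in free energy (harmonic, 1 atm) above the separated molecules at ωB97M-V/def2-TZVP//B3LYP-D3(BJ)/def2-SVP in the gas phase. How does the treatment of the low modes enter? With it changed I find a barrier of 19.2 kcal/mol in free energy (low modes after Grimme, 1 atm) above the separated molecules at ωB97M-V/def2-TZVP//B3LYP-D3(BJ)/def2-SVP in the gas phase. And the standard state? Keeping that treatment of the low modes, I read a barrier of 17.3 kcal/mol in free energy (low modes after Grimme, 1 M) above the separated molecules at ωB97M-V/def2-TZVP//B3LYP-D3(BJ)/def2-SVP in the gas phase.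

That is one ladder, all from one starting point. Now I move the starting point of the count. What is the climb from the other one? In the bare kind of energy it comes out as a barrier of 10.6 kcal/mol in electronic energy above the complex of the two partners at ωB97M-V/def2-TZVP//B3LYP-D3(BJ)/def2-SVP in the gas phase. In free energy the same start yields a barrier of 14.6 kcal/mol in free energy (harmonic, 1 atm) above the complex of the two partners at ωB97M-V/def2-TZVP//B3LYP-D3(BJ)/def2-SVP in the gas phase. How far apart do the two zeros lie on the surface of the geometries? There, counted from the complex of the two partners the barrier in electronic energy at B3LYP-D3(BJ)/def2-SVP in the gas phase is 6.2 kcal/mol higher than counted from the separated molecules. One caution: in a basis of this size each partner borrows the other's basis functions once the two are close, which lowers the complex and the transition state by a few kcal/mol against the separated molecules (basis-set superposition).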